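In the reactant `[H]/N=C/[CH2:8][C-:1]=[NH2+:9]` the carbon C1 carries a formal negative charge and bears no hydrogen; it is drawn with a double bond to N9, an amino nitrogen with two hydrogens and a formal positive charge. The other neighbour of C1 is C8, a saturated carbon that holds H8 and is joined on its far side to the carbon of an imine group. In the product `[H]/N=C/[CH:8]=[CH:1]\[NH2:9]` no formal charges remain. The former H8 stands on C1, C8 has become part of a carbon-carbon double bond next to the imine, and N9 is a neutral amino group. The step is therefore the shift of one hydrogen between two neighbouring carbons. C8-H8 breaks and C1-H8 forms. In the drawn structures C1-C8 rises to a double bond, and N9-C1 drops to a single bond. At the saddle point C1, C8 and H8 form a ring of three atoms, while N9 lies outside this ring, so one of the changing bonds is exocyclic to it.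

The geometries of the saddle point and of the minima on both sides come from one optimisation, and every other level enters as a single point on those structures. How high is the barrier for this hydrogen shift, and how far does the number depend on the level that is named with it? The convention for all energies comes next: the level is B3LYP-D3(BJ)/def2-SVP in the gas phase and the energies are given in electronic energy, unless something else is named; a barrier is counted from the minimum at the reactant end of the path.

The shifts are taken one level after another, beginning with the dispersion term of the geometry's own level: at B3LYP-D3(BJ)/def2-SVP, in electronic energy, the D3(BJ) dispersion term moves the barrier, counted from the minimum at the reactant end of the path, by 0.6 kcal/mol, which counts as about the same. The other change is to a different level for the single point: set against B3LYP-D3(BJ)/def2-SVP, M06-2X/def2-TZVP//B3LYP-D3(BJ)/def2-SVP moves the barrier, counted from the minimum at the reactant end of the path, by 0.0 kcal/mol, which counts as about the same, both in electronic energy in the gas phase.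

With the shifts stated, the barriers themselves can be set side by side: the barrier in electronic energy above the minimum at the reactant end of the path in the gas phase, always with the saddle point and the minima on both sides as optimised at B3LYP-D3(BJ)/def2-SVP, comes to 30.8 kcal/mol at B3LYP-D3(BJ)/def2-SVP, 30.2 kcal/mol at B3LYP/def2-SVP and 30.8 kcal/mol at M06-2X/def2-TZVP.

What remains is the energy difference between the two ends of the path. On the optimised structures the calculation finds a reaction energy in electronic energy between the minima at the two ends of the path at B3LYP-D3(BJ)/def2-SVP in the gas phase that comes to -36.7 kcal/mol. With the dispersion term left out there is a reaction energy in electronic energy between the minima at the two ends of the path at B3LYP/def2-SVP//B3LYP-D3(BJ)/def2-SVP in the gas phase that comes to -37.1 kcal/mol. The last single point yields a reaction energy in electronic energy between the minima at the two ends of the path at M06-2X/def2-TZVP//B3LYP-D3(BJ)/def2-SVP in the gas phase that comes to -35.9 kcal/mol.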